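What barrier does the step `c1(O)ccc2c(O[C@H:8](CO2)C(=O)Nc2ccccc2)c1.[O:6][N:3]1C(=O)c2ccccc2C1=O>>c1cc2OC[C:8](C(=O)Nc3ccccc3)Oc2cc1O.c12ccccc2C(=O)[N:3]([OH:6])C1=O` have, and what lengths do C8-H8 and H8-O6 reach at its transition state?

The forecaster thought of the phthalimide oxyl as an oxygen-centred radical that would remove the tertiary hydrogen H8 from C8. The forecaster reasoned that the ring oxygen on C8 would act as a lone-pair donor and the anilide carbonyl as an acceptor. It expected both groups to stabilise the carbon radical at C8 and so to weaken C8-H8 considerably against an ordinary tertiary bond. The forecaster reasoned that the two imide carbonyls would make the oxyl electrophilic and reactive, and that the H8-O6 bond formed would be fairly strong. It therefore expected the step to be exothermic. A polar match should help as well, while the amide carbonyl would count against it. It reasoned that binding between the two partners would be partly given up at the transition state, and that this would push the barrier up somewhat. The forecaster concluded on one figure for the barrier. The forecaster expected a transition state only slightly early, with C8-H8 stretched and H8-O6 a little longer than in a thermoneutral case.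

This is a hydrogen atom transfer to the phthalimide N-oxyl radical.

The neural network potential OrbMol v2 supplied structures and energies. The potential imitates ωB97M-V with def2-TZVPD. A small network taught on like steps at the potential's target DFT level adjusted the electronic energies and left the geometries unchanged.

As for the energies, gas-phase electronic energy is meant, counted from the partners' complex.

This step has a 24.1 kcal/mol barrier. The blind guess of 10.0 kcal/mol for the barrier lay 14.1 kcal/mol too low. Just one starting conformer and arrangement of the partners was followed.

Now the geometry. The bond from O6 to its nitrogen appears as N3-O6 at 1.25 Å at the start of the path, N3-O6 at 1.33 Å at the saddle point and N3-O6 at 1.37 Å at the path's end.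

The breaking bond appears as C8-H8 at 1.10 Å at the reactant end of the path and C8-H8 at 1.33 Å at the saddle. The guess of 1.27 Å for C8-H8 came out 0.06 Å too short.

The forming bond appears as H8-O6 at 0.98 Å at the path's end, set against H8-O6 at 1.21 Å at the transition state. The forecast of 1.28 Å for H8-O6 ended up 0.07 Å too long. Zero-point energy is missing from the electronic energies, while a hydrogen moves in this step. Not drawn is a hydrogen bond at the end, from the former H8 to a bridging oxygen (two bonds from C8).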